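Read from the structures as drawn, the hydroxymethyl member is `CC/[N+:2]([O-:1])=[CH:4]/c1ccccc1.OC[C:8]#[CH:6]>>CC[N:2]1[O:1][CH:6]=[C:8](CO)[C@@H:4]1c1ccccc1`. The nitrone `CC/[N+:2]([O-:1])=[CH:4]/c1ccccc1` carries a phenyl group on C4 and an ethyl group on N2, and O1 bears the formal negative charge. Its partner `[CH:6]#[C:8]CO` has the hydroxymethyl group on the internal alkyne carbon C8 and a hydrogen on the terminal carbon C6. The methyl member is `CC/[N+:2]([O-:1])=[CH:4]/c1ccccc1.C[C:8]#[CH:6]>>CC[N:2]1[O:1][CH:6]=[C:8](C)[C@@H:4]1c1ccccc1`, where the partner `[CH:6]#[C:8]C` has a methyl group on C8. Two bonds form in each reaction, C4-C8 and O1-C6, and a ring of five atoms closes. The group that varies thus sits directly on a reacting atom.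

From the structures the forecaster expected the methyl group to raise the empty orbital of the alkyne slightly. The forecaster reasoned that the oxygen of the hydroxymethyl group would pull that orbital down a little and improve its match with the filled orbital of the nitrone. It thought the hydroxyl hydrogen would also reach O1 as the two molecules approach. That contact should exist only in the transition state and should lower the barrier counted from the separated molecules. The forecaster concluded that the hydroxymethyl member would have the lower barrier and that the two effects would fix the gap.

Here the level is ωB97M-V/def2-TZVP//B3LYP-D3(BJ)/def2-SVP in the gas phase, energies are told in electronic energy and a barrier is measured from the separated molecules, save where something else is named. The blind forecast that the hydroxymethyl member would have the lower barrier holds: the barrier in electronic energy above the separated molecules at ωB97M-V/def2-TZVP//B3LYP-D3(BJ)/def2-SVP in the gas phase for the hydroxymethyl member, 15.9 kcal/mol, is lower than that for the methyl member, 19.3 kcal/mol. On the size of the gap, the blind forecast of 2.0 kcal/mol for the gap by which the hydroxymethyl member would lie below the other, both barriers taken in electronic energy above the separated molecules at ωB97M-V/def2-TZVP//B3LYP-D3(BJ)/def2-SVP in the gas phase, came out 1.4 kcal/mol too small, which counts as a hit. The barrier in electronic energy above the separated molecules at ωB97M-V/def2-TZVP//B3LYP-D3(BJ)/def2-SVP in the gas phase of the hydroxymethyl member lies 3.4 kcal/mol below that of the methyl member.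

The next question concerns the two transition states, beginning with C4-C8 at the carbon that carries the varied group and then taking O1-C6. By bond order is meant the Wiberg bond order in the IAO basis, at B3LYP-D3(BJ)/def2-SVP. The two members are about the same in the C4-C8 distance, the O1-C6 distance, the share of its change in bond order that C4-C8 has made and the share of its change in bond order that O1-C6 has made, all at the transition state. At the transition state of the hydroxymethyl member, O1-C6 and C4-C8 are about equally far along, and O1-C6 and C4-C8 are about equally far along at the transition state of the methyl member. On the position of the saddle point along the path, the transition state is early in both members.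

The step ends in the ring compounds `CCN1OC=C(CO)[C@@H]1c1ccccc1` and `CCN1OC=C(C)[C@@H]1c1ccccc1`. For these two products, the reaction energy in electronic energy between the separate, relaxed molecules of the two sides at ωB97M-V/def2-TZVP//B3LYP-D3(BJ)/def2-SVP in the gas phase for the methyl member, -44.2 kcal/mol, is higher than that for the hydroxymethyl member, -47.9 kcal/mol. For the reader to weigh beside the first pair of barriers, the barrier in electronic energy above the separated molecules at B3LYP-D3(BJ)/def2-SVP in the gas phase for the methyl member, 15.2 kcal/mol, is higher than that for the hydroxymethyl member, 11.7 kcal/mol.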